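How far along its path does the saddle point of this sulfine and alkyne step lie, and does the step go with its class?

Good question, and the patient way in is to see what sits on the reacting atoms in `C[C:3](C)=[S+:9][O-:1].C[C:8]#[C:4]c1cccnc1>>C[C:3]1(C)[S:9][O:1][C:8](C)=[C:4]1c1cccnc1`. In the sulfine `C[C:3](C)=[S+:9][O-:1]` the carbon C3 carries two methyl groups and is doubly bonded to S9. S9 in turn bears O1, and the drawing puts a formal plus charge on S9 and a formal minus charge on O1. In the alkyne `C[C:8]#[C:4]c1cccnc1` the two carbons C8 and C4 are joined by a triple bond. C8 carries a methyl group. C4 carries a pyridine ring, bound through a ring carbon that has one ring carbon between it and the nitrogen. The sulfine offers C3 and O1 as its two ends, and the alkyne offers C4 and C8.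

The step drawn here, read from left to right, is a 1,3-dipolar cycloaddition of a sulfine (a thiocarbonyl oxide) to an alkyne.

Now follow the atoms across the arrow, one at a time. Two bonds form: C3-C4 and O1-C8. The carbon with the two methyl groups is joined to the carbon with the pyridine ring, and the oxygen is joined to the carbon with the methyl group. No bond breaks outright. C3-S9 drops to a single bond, and C4-C8, a triple bond on the left, stands as a double bond on the right. S9 and O1 remain bonded to each other, and the product `C[C:3]1(C)[S:9][O:1][C:8](C)=[C:4]1c1cccnc1` is drawn with no formal charges.

Read round that product and its new ring runs C3, S9, O1, C8, C4 and back to C3, five atoms in all. C3 now has four neighbours: its two methyl carbons, S9 and C4. S9 has two neighbours, C3 and O1. C8 keeps its methyl group and now bears O1 as well, and C4 keeps its pyridine ring. At the saddle point the reacting atoms C3, C4, C8, O1 and S9 form a ring of five atoms.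

At B3LYP-D3(BJ)/def2-SVP in the gas phase: electronic energies, counted from the complex of the two partners; a bond's progress is the share made of its change in Wiberg bond order between the path's two ends. 23.7 kcal/mol up to the saddle point, -44.8 kcal/mol from end to end of the path. At the saddle point C3-C4 measures 2.39 Å (bond order 0.27) and O1-C8 measures 1.98 Å (bond order 0.37). 31%: so far, on the mean, the two forming bonds have come at the saddle point; over 405 steps of the class, computed alike, the median is 30%, and the middle eight tenths run from 28% to 31%: this step lies at the upper edge of that span, within a point of its end. These steps split at their median reaction energy, -57.5 kcal/mol: the more downhill half has its saddle points at a median of 29%, the other half at 30%: within a point of each other: in this class the two halves do not part; this step is of the less downhill half. Its class beside two others computed alike, in the order of their median reaction energies; each gives that median and the median of how far the bonds have come at the saddle points: this step's class, 405 steps: -57.5 kcal/mol, 30%; a [3,3]-sigmatropic rearrangement of an allylic cyanate or thiocyanate to an isocyanate or isothiocyanate, 162 steps: -29.8 kcal/mol, 38%; a loss of carbon monoxide from a pyrrole-2,3-dione to an imidoylketene, 49 steps: +39.7 kcal/mol, 75%. On a next step of this step's class allow for 2 points to either side of the class's median: eight of ten or more of its steps lie within that. Oxidised sulfur needs a larger basis than def2-SVP. On the same geometries the more reliable ωB97M-V/def2-TZVP gives this step a barrier of 31.1 kcal/mol and a reaction energy of -38.8 kcal/mol. At ωB97M-V/def2-TZVP the median reaction energy for this step's class would be about -50 kcal/mol in place of -57.5 kcal/mol. At ωB97M-V/def2-TZVP the median reaction energy for the loss of carbon monoxide from a pyrrole-2,3-dione to an imidoylketene would be about +31 kcal/mol in place of +39.7 kcal/mol.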